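On seeing `[H]/N=[CH:5]/[NH:4]N`, the forecaster thought of a four-centre loss of dihydrogen across the bond between C5 and N4. The drawn structures say what has to happen: C5-H5 breaks, N4-H4 breaks, H4-H5 forms, and what remains is `N=[C:5]=[N:4]N` next to `[H][H]`. The reacting atoms H5, C5, N4 and H4 form a ring of four atoms at the transition state, and nothing from outside takes part.

The forecaster reasoned that such an extrusion would be costly because two strong bonds to hydrogen should be largely given up before the new bond between the hydrogens pays anything back. It expected some help from the lone pair on N4, which it thought could begin to donate toward C5 as H5 departs. The forecaster judged that the products would not lie much below the starting material, and it concluded that the saddle point should therefore sit toward the product side. The forecaster pictured the two hydrogens there as already close to a stretched dihydrogen molecule, with the bond from N4 to H4 expected to be clearly extended. Its guess for the transition state was late.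

Now to the optimised geometry, bond by bond. At the start the molecule has N4-H4 measuring 1.02 Å at the reactant end of the path and C5-H5 measuring 1.11 Å. The saddle point of the calculation shows H4-H5 measuring 0.98 Å at the transition state, against H4-H5 measuring 0.76 Å at the product end of the path. The blind forecast of 1.05 Å for H4-H5 at the transition state is 0.07 Å longer than the calculated value and counts as a hit. The bond from nitrogen to hydrogen comes next, and the same structure has N4-H4 measuring 1.68 Å. For this distance, the forecast of 1.35 Å for N4-H4 is 0.33 Å shorter than the calculated value. The third bond of the ring appears with C5-H5 measuring 1.32 Å.

How far has each bond come at that point? A word on the measures used: the bond orders are of Wiberg's kind, in the IAO basis and the charges are IAO charges, at B3LYP-D3(BJ)/def2-SVP. In these terms N4-H4 stands at 75% of its change in bond order at the transition state, while C5-H5 stands at 45% of its change in bond order. For the new bond, H4-H5 stands at 37% of its change in bond order. The link between the two heavy atoms of the ring carries an N4-C5 bond order of 1.41. On average the three forming and breaking bonds stand at 52% of their change in bond order. On where the saddle point lies along the way, the blind forecast that the transition state would be late does not hold: the saddle point is central.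

What remains is the height of the climb. As a convention, energies are given in electronic energy at ωB97M-V/def2-TZVP//B3LYP-D3(BJ)/def2-SVP in the gas phase, unless something else is named, and a barrier is counted from the minimum at the reactant end of the path. The products come out with a reaction energy in electronic energy between the minima at the two ends of the path at ωB97M-V/def2-TZVP//B3LYP-D3(BJ)/def2-SVP in the gas phase that comes to 32.3 kcal/mol. Two other functionals can be set beside the main one on the same geometries: one yields a 79.6 kcal/mol barrier in electronic energy above the minimum at the reactant end of the path at B3LYP-D3(BJ)/def2-SVP in the gas phase. The other returns an 87.5 kcal/mol barrier in electronic energy above the minimum at the reactant end of the path at M06-2X/def2-TZVP//B3LYP-D3(BJ)/def2-SVP in the gas phase. The reference value for this step is an 86.3 kcal/mol barrier in electronic energy above the minimum at the reactant end of the path at ωB97M-V/def2-TZVP//B3LYP-D3(BJ)/def2-SVP in the gas phase. Against that number, the blind forecast of 80.0 kcal/mol for the barrier in electronic energy above the minimum at the reactant end of the path at ωB97M-V/def2-TZVP//B3LYP-D3(BJ)/def2-SVP in the gas phase lies 6.3 kcal/mol under the calculated value.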